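Read from the structures as drawn, the step is `C[S@@:5](=[O:4])[C:1](C)(C(C#N)C#N)[CH3:8]>>C[S:5][OH:4].C[C:1](C(C#N)C#N)=[CH2:8]`. The step drawn here, read from left to right, is a sulfoxide syn elimination.

The reactant is a sulfoxide whose sulfur, S5, carries a methyl group, the oxygen O4 and the carbon C1, and its configuration at sulfur is drawn as defined. C1 bears four substituents: S5, a methyl group, the methyl carbon C8 and a methine carbon that carries two cyano groups. Three hydrogens sit on C8 in the reactant, and H8 is the one among them that moves. The left side is this one molecule, and the right side has two. One is methanesulfenic acid, in which a methyl group is bonded to S5, S5 to O4 and O4 to the former H8. The other is an alkene with C8 as its methylene end, and its C1 carries the methyl group and the dicyanomethyl group. New on the product side is the H8-O4 bond. The H8-C8 bond and the C1-S5 bond are gone, and H8 passes from C8 to O4. C8-C1 rises to a double bond. The sulfur-oxygen bond, drawn double in the reactant, is drawn single in the sulfenic acid.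

The geometries come from B3LYP-D3(BJ)/def2-SVP and stay the same at both levels; reaction energies are differences between the separate, relaxed molecules of the two sides; the comparison is of electronic energies in the gas phase. For this step the calculation gives a reaction energy of 17.2 kcal/mol at M06-2X/def2-TZVP and of 19.1 kcal/mol at ωB97M-V/def2-TZVP: the reaction energy shifts by +1.9 kcal/mol. For this class (121 counted steps), shifts run from +1.5 kcal/mol to +2.4 kcal/mol in eight cases of ten, with a median of +1.9 kcal/mol; among those counted, this step lies inside that span. For a further step of this class, its reaction energy at M06-2X/def2-TZVP plus 1.9 kcal/mol stands for the one at ωB97M-V/def2-TZVP, usually to within 0.5 kcal/mol, as far as that span reaches from the median; it is the shift's spread that the margin measures: how near either level comes to the true value is another matter. Worked on this step, 17.2 kcal/mol plus 1.9 kcal/mol makes 19.1 kcal/mol: the value at ωB97M-V/def2-TZVP, to the tenth; the rule aside, 1.9 kcal/mol separates the value at M06-2X/def2-TZVP from the value at ωB97M-V/def2-TZVP.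

How often such an estimate holds was counted on some computed cases of the class; for further cases it may hold less often.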